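`Br[C:6]([CH:9]=[CH2:2])=[CH2:1].O=C[CH:5]=[CH2:8]`

A bromine atom on C6 and a formyl group on C5 are the groups that stand on or next to the reacting atoms in `Br[C:6]([CH:9]=[CH2:2])=[CH2:1].O=C[CH:5]=[CH2:8]>>O=C[C@H:5]1[CH2:2][CH:9]=[C:6](Br)[CH2:1][CH2:8]1`. As drawn, from left to right, this step is a Diels-Alder reaction. The left side holds two molecules. The diene has four carbons in a chain, with double bonds C6-C1 and C2-C9 joined through the single bond C9-C6; C1 and C2 are its methylene ends, the inner carbon C6 bears the bromine, and the inner carbon C9 bears a hydrogen. The dienophile has the double bond C5-C8, with a methylene end at C8 and the formyl group and a hydrogen on C5. The right side holds one molecule with a six-membered carbon ring. Two bonds form, C2-C5 and C1-C8. C6-C1, C2-C9 and C5-C8 each drop to a single bond, and C9-C6 rises to a double bond. In the product, C1, C2 and C8 are ring methylene carbons, and C5, drawn with a defined configuration, stands opposite C6 across the ring. Electronic energies in the gas phase are used throughout; by reaction energy is meant the difference between the separate, relaxed molecules of the two sides; the geometries come from B3LYP-D3(BJ)/def2-SVP and stay the same at both levels. From B3LYP-D3(BJ)/def2-SVP to B3LYP-D3(BJ)/def2-TZVP this step's reaction energy goes from -46.7 kcal/mol to -38.4 kcal/mol: the reaction energy shifts by +8.3 kcal/mol. Among the 4,069 steps counted for this class, the shift has a median of +7.6 kcal/mol, eight of ten from +5.0 kcal/mol to +8.9 kcal/mol; this step is among those counted and lies inside that span. As to a further step of the class, add 7.6 kcal/mol to its reaction energy at B3LYP-D3(BJ)/def2-SVP to estimate the one at B3LYP-D3(BJ)/def2-TZVP, with a margin of 2.6 kcal/mol, that span's farthest reach from its median; that margin is on the change of level alone. Applied to this step, the rule turns -46.7 kcal/mol into -39.1 kcal/mol (plus 7.6 kcal/mol); at B3LYP-D3(BJ)/def2-TZVP the calculation gives -38.4 kcal/mol; the difference, 0.7 kcal/mol, is inside the margin.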